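`Fc1c(F)c(F)c([C:2]([CH:3]=[C:5]=[O:1])=[O:8])c(F)c1F.FC(F)(F)[CH:6]=[O:10]`

Two groups sit on the reacting atoms as drawn, a pentafluorophenyl ring on C2 and a trifluoromethyl group on C6: `Fc1c(F)c(F)c([C:2]([CH:3]=[C:5]=[O:1])=[O:8])c(F)c1F.FC(F)(F)[CH:6]=[O:10]>>Fc1c(F)c(F)c([C:2]2=[CH:3][C:5](=[O:1])[O:10][C@H:6](C(F)(F)F)[O:8]2)c(F)c1F`. The step drawn here, read from left to right, is a [4+2] cycloaddition of an alpha-oxoketene with a carbonyl compound to a 1,3-dioxin-4-one.

The ketene partner, `[O:1]=[C:5]=[CH:3][C:2](=[O:8])c1c(F)c(F)c(F)c(F)c1F`, has a chain of three carbons. C2 is a ketone carbon: it carries the pentafluorophenyl ring, a double bond to O8 and a single bond to C3. C3 bears one hydrogen and is double-bonded to C5, and C5 is double-bonded to O1. C3, C5 and O1 are the ketene unit, and the ketone sits directly beside it. The four atoms O8, C2, C3 and C5 are the stretch that reacts, with O8 and C5 at its two ends.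

The other partner, `[O:10]=[CH:6]C(F)(F)F`, is trifluoroacetaldehyde. Its C6 carries one hydrogen, the trifluoromethyl group and a double bond to O10.

Two bonds form in this step, and each joins an end of the four-atom stretch to the aldehyde: O8 bonds to C6 in the new O8-C6 bond, and O10 bonds to C5 in the new C5-O10 bond. Inside the stretch the double bonds shift. O8-C2 drops to a single bond, C2-C3 rises to a double bond, and C3-C5 drops to a single bond. In the aldehyde, C6-O10 drops to a single bond.

The product has a new six-membered ring of O8, C2, C3, C5, O10 and C6. In it, C5 bears O1 as a carbonyl oxygen, and C6 is a stereocentre bearing two ring oxygens, the hydrogen and the trifluoromethyl group.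

Barriers from the complex of the two partners, in electronic energy, in the gas phase, on geometries optimised at B3LYP-D3(BJ)/def2-SVP. The two molecules first bind to a complex that lies 6.5 kcal/mol below them at M06-2X/def2-TZVP; from the separated molecules the saddle point stands at 4.4 kcal/mol: the barriers here count from the complex, where the climb starts. This step's barrier reads 10.9 kcal/mol at M06-2X/def2-TZVP and 9.7 kcal/mol at ωB97M-V/def2-TZVP, a move by -1.2 kcal/mol. The 248 steps of its class computed alike show -1.1 kcal/mol in the median for that change, eight of ten between -1.5 kcal/mol and -0.7 kcal/mol: this step lies inside that span. For a next step of this class computed alike: add the class's median to the barrier at M06-2X/def2-TZVP and allow for 0.4 kcal/mol: in eight of ten or more of these steps the sum lay that near the barrier at ωB97M-V/def2-TZVP. For this step too the sum came within the allowance: 9.8 kcal/mol, 0.1 kcal/mol from its barrier at ωB97M-V/def2-TZVP; with nothing added the two barriers lie 1.2 kcal/mol apart; this step is itself among the 248 steps counted.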